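Shown `c1nc(c2[n:5]cn(/c(=N/[H])c2n1)NC(=O)c1ccncc1)Nc1ccccc1.O=C([CH2:4][Cl:1])NC>>c1nc(c2c(n1)/c(=N\[H])n(NC(=O)c1ccncc1)c[n+:5]2[CH2:4]C(=O)NC)Nc1ccccc1.[Cl-:1]`, the forecaster reasoned that the neutral ring nitrogen N5 would attack the methylene carbon C4 from the back while chloride left from C4. The change drawn is a substitution of halide by a pyridine-type ring nitrogen. In the drawn structures N5-C4 forms and C4-Cl1 breaks, N5 bears a formal positive charge in the product, and Cl1 stands as chloride.

The forecaster reasoned that two neutral partners giving a cation and a chloride anion would separate charge, and it expected nothing around them to stabilise that separation. Several features were thought to ease the attack. The neighbouring ring nitrogen and the anilino group should feed electron density into the ring; the forecaster mistook the exocyclic imine, which is a π acceptor, for another such donor, and on that premise took N5 to be more nucleophilic than a plain pyridine-type nitrogen. The amide carbonyl on C4 was expected to help as well, since its low-lying acceptor orbital should mix with the reacting centre. The amide hydrogen of the chloroacetamide might also support the departing chloride, and the large substrate could spread the positive charge. Against this, the anilino group near N5 should hinder the approach, and the tight, aligned geometry should carry a further entropic cost. The forecaster judged that the helpful features would partly offset the cost of separating charge. At the transition state, C4-Cl1 was expected to be stretched well beyond its normal length. N5-C4 should be fairly well developed there, and it should remain longer than the final bond.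

Behind both energies and geometries stands OrbMol v2, which is a neural network potential. Barriers count from the complex of both partners, in gas-phase free energy (1 atm, 298 K, low modes treated after Grimme), where nothing else is named. The computation yields a 40.2 kcal/mol barrier. The blind forecast of 28.0 kcal/mol for the barrier lay 12.2 kcal/mol too low. The barrier rests on a single starting conformer.

Around C4 the computed structure has N5-C4-Cl1 at 170° at the transition state. GFN2-xTB gave the Wiberg bond orders and the charges. The two changing bonds show a bond order of 0.43 for N5-C4 at the saddle point and a bond order of 0.43 for C4-Cl1. The bond to the leaving chloride shows C4-Cl1 of length 1.79 Å at the start of the path and C4-Cl1 measuring 2.40 Å at the saddle. The guess of 2.40 Å for C4-Cl1 proved right to the printed digit. The bond from C4 to N5 shows an N5-C4 length of 1.47 Å at the end of the path and N5-C4 measuring 1.92 Å in the transition state. The forecast of 2.00 Å for N5-C4 lay 0.08 Å too long. The potential stands in for ωB97M-V with def2-TZVPD.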